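`C/[CH:6]=[CH:8]\N[N:2](C)[C:4](=O)O`

The bonds to settle on this drawing are C4-C6, N2-C8, N2-C4 and C8-C6: `C/[CH:6]=[CH:8]\N[N:2](C)[C:4](=O)O>>C[C@@H:6]([C:4](=O)O)[C@@H:8]1N[N:2]1C`. What changes in this step is this: a carbon-carbon bond forms, a carbon-nitrogen bond forms, a carbon-nitrogen bond breaks and a carbon-carbon double bond becomes a single bond; the class of this step holds steps that start from one molecule, taken from two public data sets and computed anew, that share one pattern of such changes with it. The class takes in which changing bonds share an atom and leaves out all else in a structure; in size the members go up to 10 non-hydrogen atoms.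

The reactant is an open chain, a hydrazine carboxylic acid with an alkene on its far nitrogen. C6 bears a methyl group and one hydrogen and is double-bonded to C8. C8 bears one hydrogen and the unlabelled nitrogen, and the alkene is drawn with that nitrogen and the methyl group on the same side. The unlabelled nitrogen bears one hydrogen and is bonded to N2. N2 bears a methyl group and the carboxyl carbon C4, which carries a carbonyl oxygen and a hydroxyl group. N2-C4 breaks and C4-C6 forms, which takes the carboxyl group from N2 to C6. C8-C6 drops to a single bond. N2-C8 forms. The product is a diaziridine, a three-membered ring of C8, N2 and the unlabelled nitrogen. C8 now bears one hydrogen and one bond outside the ring, to C6. C6 now bears the carboxyl group, a methyl group and one hydrogen, and C6 and C8 are both stereocentres as drawn.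

Gas phase, electronic energies, barriers from the minimum at the reactant end of the path; the geometries come from B3LYP-D3(BJ)/def2-SVP. From B3LYP-D3(BJ)/def2-SVP to ωB97M-V/def2-TZVP this step's barrier goes from 77.6 kcal/mol to 74.6 kcal/mol: by -3.0 kcal/mol. The class's own record, 182 steps computed alike: a median move of -1.7 kcal/mol, eight of ten from -3.8 kcal/mol to +2.4 kcal/mol: this step lies inside that span. Here the allowance outweighs the class's median move, -1.7 kcal/mol; for a next step computed alike expect the barrier at ωB97M-V/def2-TZVP within 4.1 kcal/mol of its barrier at B3LYP-D3(BJ)/def2-SVP plus the class's median: it held in eight of ten or more of these steps. This step's own barriers, 77.6 kcal/mol at B3LYP-D3(BJ)/def2-SVP and 74.6 kcal/mol at ωB97M-V/def2-TZVP, differ by 3.0 kcal/mol; the sum with the median, 75.9 kcal/mol, is 1.3 kcal/mol off, within the allowance. The 182 steps counted include this step.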